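The groups that sit next to the metal come first, in the complex drawn here: `[Rh+2:3]<-1<-2<-3<-4(<-[cH]5[cH]4[cH-]1[cH]3[cH]52)([O:4]C(C(C)(C)C)=[O:1])<-[n:6]1c(nc(nc1[NH:2]CC)NCc1ccccc1)-c1c(ccc[cH:5]1)CO>>[Rh+2:3]<-1<-2<-3<-45(<-[O:4]=C([OH:1])C(C)(C)C)(<-[n:6]6c(nc(NCc7ccccc7)nc6[NH:2]CC)-c6[c:5]5cccc6CO)<-[cH]5[cH]1[cH]4[cH-]3[cH]52`. Arrows mark ligand atoms that lend electrons to the metal, and neighbouring carbons with arrows are held side-on as one unit. The ligands of Rh3 at the start include cyclopentadienyl and pivalate. The pivalate reaches the metal through O4, and O1 is its second oxygen. Beside these groups, N6 of a triazine ring also holds the metal. That ring carries an ethylamino group, whose nitrogen bears H2, along with a benzylamino group and an aryl ring. The aryl ring has a hydroxymethyl group at one ortho position and C5, with its H5, at the other. Both geometries and energies were obtained with the neural network potential OrbMol v2. The system bears one positive charge, and no counterion was included. In kind, the step is a metalation of an aromatic carbon by rhodium, with the proton passed to a bound carboxylate. In the drawing Rh3-C5 and H5-O1 form while C5-H5 breaks. The final drawing has a ring running through Rh3, N6, the triazine carbon, the aryl carbon on that link, and C5, while pivalic acid stays on the metal through O4, its carbonyl oxygen.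

The drawing leaves several things open. Does the aryl carbon already stand within reach of the metal before the step begins? At the start C5 is within reach of Rh3, a contact that is not drawn. How far has the new metal to carbon bond come at the top of the barrier? Rh3-C5 passes from 2.48 Å in the starting form to 2.19 Å at the top of the barrier and to 2.02 Å in the final form. Has the proton left its carbon by that point? C5-H5 moves from 1.08 Å in the starting form to 1.29 Å at the top of the barrier. How far does it still lie from the oxygen that receives it? H5-O1 runs from 1.38 Å at the top of the barrier to 0.98 Å in the final form. In what line does it travel? The angle C5-H5-O1 is 166° at the top of the barrier. Does the carboxylate keep its hold on the metal through O4? In the starting form Rh3-O4 is 2.03 Å, at the top of the barrier 2.07 Å, in the final form 2.14 Å. Does the triazine nitrogen stay in place? At the top of the barrier Rh3-N6 is 2.07 Å; it is 2.09 Å in the starting form and 2.06 Å in the final form. Does H2 keep its contact with O4? In the starting form H2···O4 is 2.1 Å, at the top of the barrier 2.2 Å, in the final form 2.6 Å.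

Which form sets the start of the count? The barrier starts from the form with a free carboxylate arm, not from the chelate. OrbMol v2 approximates ωB97M-V/def2-TZVPD; a small network taught at that level on like steps corrected its electronic energies. Zero-point energy is missing from the electronic energies, while a hydrogen moves in this step. The zero is the first minimum, with gas-phase electronic energy. The step carries a barrier of 8.9 kcal/mol. The barrier rests on a single initial conformer. Opposite it stands a return barrier of 19.3 kcal/mol. The second minimum sits 10.4 kcal/mol below the first.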